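Note to self: forecast, then calculation, item by item.

The forecaster had the structures, the bonds that change, the level, the medium and what was asked, and it had no number from the calculation. The drawing is therefore the only way in.

The reaction as drawn: `C[C:5]1=[C:8](c2ccccc2F)[CH2:7]O[CH2:3]1>>C[c:5]1[c:8](-c2ccccc2F)[cH:7]o[cH:3]1.[H][H]`.

As drawn, from left to right, this step is a loss of dihydrogen from a five-membered ring (a 1,4-elimination across the ring).

Reading the labels: the ring holds five atoms, namely C5, C8, C7, the oxygen and C3. The double bond joins C5 and C8. C5 carries the methyl group and C8 carries the fluorophenyl group. C7 and C3 are the two saturated ring carbons, both bonded to the oxygen, with H7 on C7 and H3 on C3. Two bonds break, H7-C7 and C3-H3, and one forms, H7-H3. The drawn product is a furan ring bearing the same two groups, plus a molecule of dihydrogen.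

From these structures the forecaster reasoned that two strong carbon-hydrogen bonds would have to stretch at once. It thought the two hydrogens would have to approach each other across the ring before their new bond gained much strength. The forecaster judged that the two substituents should matter only a little, since they would stay off the carbons losing hydrogen. It guessed a single figure for the barrier from these points.

It expected the gain from the new ring to come only once the hydrogens were largely detached, so it expected a transition state roughly midway. It expected H7-C7 to be stretched past its normal length at that point, and it expected H7-H3 to have contracted while staying longer than in free dihydrogen. The forecaster concluded that the position would be central.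

Now the calculation. The level is ωB97M-V/def2-TZVP//B3LYP-D3(BJ)/def2-SVP in the gas phase and the energies are given in electronic energy, unless something else is named; a barrier is counted from the minimum at the reactant end of the path.

Start with the energy of the whole step: the two ends of the path are separated by a 15.3 kcal/mol reaction energy in electronic energy between the minima at the two ends of the path at ωB97M-V/def2-TZVP//B3LYP-D3(BJ)/def2-SVP in the gas phase.

Then the medium, polar and nonpolar. Going from the gas phase to the SMD (solvation model based on density) continuum model of acetonitrile at B3LYP-D3(BJ)/def2-SVP, in electronic energy, moves the barrier, counted from the reactant at its lowest located minimum, by 0.2 kcal/mol, which counts as about the same. Going from the gas phase to the SMD (solvation model based on density) continuum model of toluene at B3LYP-D3(BJ)/def2-SVP, in electronic energy, moves the barrier, counted from the reactant at its lowest located minimum, by 0.3 kcal/mol, which counts as about the same.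

For the climb itself, with the saddle point and the minima on both sides kept as optimised at B3LYP-D3(BJ)/def2-SVP, the barrier in electronic energy above the minimum at the reactant end of the path in the gas phase comes to 51.0 kcal/mol at B3LYP-D3(BJ)/def2-SVP, 55.9 kcal/mol at M06-2X/6-311+G(d,p), 56.2 kcal/mol at M06-2X/6-31G(d), 56.1 kcal/mol at ωB97X-D/6-311+G(d,p) and 54.3 kcal/mol at ωB97M-V/def2-TZVP. The blind forecast of 47.0 kcal/mol for the barrier in electronic energy above the minimum at the reactant end of the path at ωB97M-V/def2-TZVP//B3LYP-D3(BJ)/def2-SVP in the gas phase came out 7.3 kcal/mol too low.

On to the geometry, beginning with the two bonds that break. The optimised reactant has an H7-C7 distance of 1.11 Å at the reactant end of the path and a C3-H3 distance of 1.11 Å.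

The saddle point has an H7-C7 distance of 1.49 Å at the transition state; the forecast of 1.45 Å for H7-C7 came out 0.04 Å too short, which counts as a hit. C3-H3 at the transition state, 1.53 Å, is longer than H7-C7, 1.49 Å.

For the bond between the two hydrogens, the saddle point has an H7-H3 distance of 1.05 Å at the transition state; the forecast of 0.98 Å for H7-H3 came out 0.07 Å too short, which counts as a hit. The far end of the climb has an H7-H3 distance of 0.76 Å at the product end of the path.

Lengths alone leave open how much of each bond is still there, so bond orders come next. The bond orders are of Wiberg's kind, in the IAO basis and the charges are IAO charges, at B3LYP-D3(BJ)/def2-SVP.

The bond order of H7-C7 at the transition state, 0.47, and that of C3-H3, 0.45, are about the same. The pair of hydrogens shows an H7-H3 bond order of 0.43 at the transition state.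

The ring deserves a look too. C7-C8 and C5-C3 are drawn single in the reactant, and C8-C5 is drawn double. The saddle point has a C7-C8 bond order of 1.20 at the transition state, a C5-C3 bond order of 1.24 and a C8-C5 bond order of 1.51.

Charges on the two departing atoms, each at both points: the calculation has 0.13 e on H7 at the reactant end of the path and 0.01 e on H7 at the transition state. The partner atom has 0.11 e on H3 at the reactant end of the path and 0.00 e on H3 at the transition state.

How far has each bond come at the saddle point? H7-C7 has made 50% of its change in bond order, and C3-H3 has made 52% of its change in bond order. H7-H3 has made 43% of its change in bond order. The three forming and breaking bonds have made 48% of their change in bond order on average.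

C3-H3 and H7-C7 are about equally far along at the transition state, and along the path C3-H3 and H7-C7 change together. Along the path the bonds change in one stage.

The blind forecast that the transition state would be central holds: the transition state is central.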